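Note to self: read the groups off `CCC(=O)[N-:6][N+:9](C)=[CH2:7].N#CC[C:4]#[CH:8]>>CCC(=O)[N:6]1[N:9](C)[CH2:7][CH:8]=[C:4]1CC#N` as drawn. N6 carries a propanoyl group, with the carbonyl carbon bonded straight to it, and a formal negative charge. N9, bonded to N6, carries a methyl group and a formal positive charge. C7 is a bare methylene end, double-bonded to N9. The left-hand molecule is overall neutral, a three-atom chain running from N6 through N9 to C7 with a charge on each nitrogen. The other molecule is a small alkyne: C8 is the end carbon and holds one hydrogen, and C4 is the inner carbon and holds a cyanomethyl group, whose methylene stands between C4 and the cyano group. The two molecules join at both ends of the chain. C7-C8 forms, linking the methylene end to the hydrogen-bearing alkyne carbon, and N6-C4 forms, linking the acylated nitrogen to the substituted alkyne carbon. C7-N9 drops to a single bond, and C8-C4 goes from a triple to a double bond. The product has one new ring of five atoms and no formal charges.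

The numbers of 42 reactions of our own computing, each, as drawn, a 1,3-dipolar cycloaddition of an azomethine imine to an alkyne, stand together on a card (a summary in numbers, counted over reactions of one class) of this reaction's class; all of them pair an azomethine imine with a terminal alkyne; for each the path counted is the one that bonds the substituted carbon of the alkyne to the nitrogen end of the dipole. Energies are electronic energies at ωB97M-V/def2-TZVP//B3LYP-D3(BJ)/def2-SVP in the gas phase; a barrier counts from the separated molecules. The card's barriers: median 9.9 kcal/mol; eight in ten from 4.4 kcal/mol to 13.3 kcal/mol. With each member left out in turn, the median of the others misses its barrier by 2.7 kcal/mol on the mean and comes within two kcal/mol for 43% of them. Without this reaction in the count the card's median, its estimate, is 9.9 kcal/mol. The calculation on this reaction itself puts the barrier at 10.9 kcal/mol. That lies inside the span of the card's middle eight tenths. The estimate came out 1.0 kcal/mol too low, a miss smaller than the card's mean error of 2.7 kcal/mol. At the saddle point, C7-C8 spans 2.05 Å to 2.28 Å over the card's middle eight tenths, is estimated at 2.15 Å and calculated at 2.29 Å; N6-C4 spans 2.39 Å to 2.62 Å over the card's middle eight tenths, is estimated at 2.50 Å and calculated at 2.33 Å.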